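`CCC(=O)[N-:7][N+:9](C)=[CH2:1].N#CC[CH:5]=[CH2:6]`

The anionic nitrogen N7 carries a propanoyl group and is bonded to N9, which bears a methyl group and the positive charge. N9 is also double-bonded to the methylene carbon C1. In the alkene, C5 bears a cyanomethyl group and C6 is a terminal methylene carbon. The step as drawn is `CCC(=O)[N-:7][N+:9](C)=[CH2:1].N#CC[CH:5]=[CH2:6]>>CCC(=O)[N:7]1[N:9](C)[CH2:1][CH2:6][C@H:5]1CC#N`. As drawn, from left to right, this step is a 1,3-dipolar cycloaddition of an azomethine imine to an alkene. The new bonds are C1-C6 and N7-C5, while C1-N9 and C6-C5 each drop to a single bond. The product contains a five-membered ring with two adjacent nitrogens. The transition state is the endo one, with cyanomethyl as the reference group.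

The forecaster reasoned that the propanoyl group would spread the charge on N7 and make that end less nucleophilic. It reasoned that this should raise the barrier. The forecaster judged the alkene essentially unactivated. The forecaster expected only a mild inductive pull from the cyano group. The forecaster reasoned that two sigma bonds would replace one carbon-carbon and one carbon-nitrogen pi bond. It reasoned that losing the charge-separated dipole should be stabilising, while part of the conjugation with the amide carbonyl would be lost. The forecaster expected a downhill step.

The setting, unless another is named: electronic energy, ωB97M-V/def2-TZVP//B3LYP-D3(BJ)/def2-SVP, the gas phase, with a barrier measured from the separated molecules. The calculation finds an 11.3 kcal/mol barrier in electronic energy above the separated molecules at ωB97M-V/def2-TZVP//B3LYP-D3(BJ)/def2-SVP in the gas phase. On the height of this climb, the blind forecast of 19.0 kcal/mol for the barrier in electronic energy above the separated molecules at ωB97M-V/def2-TZVP//B3LYP-D3(BJ)/def2-SVP in the gas phase came out 7.7 kcal/mol too high.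

Zero-point energy is the vibrational energy that a molecule keeps even in its lowest vibrational state. That correction brings a 13.1 kcal/mol barrier in electronic energy with zero-point energy above the separated molecules at ωB97M-V/def2-TZVP//B3LYP-D3(BJ)/def2-SVP in the gas phase. Next comes a 12.4 kcal/mol barrier in enthalpy above the separated molecules at ωB97M-V/def2-TZVP//B3LYP-D3(BJ)/def2-SVP in the gas phase. The harmonic treatment then yields a 26.7 kcal/mol barrier in free energy (harmonic, 1 atm) above the separated molecules at ωB97M-V/def2-TZVP//B3LYP-D3(BJ)/def2-SVP in the gas phase. Treating the low modes separately gives a 27.1 kcal/mol barrier in free energy (low modes after Grimme, 1 atm) above the separated molecules at ωB97M-V/def2-TZVP//B3LYP-D3(BJ)/def2-SVP in the gas phase. The change of standard state leaves a 25.2 kcal/mol barrier in free energy (low modes after Grimme, 1 M) above the separated molecules at ωB97M-V/def2-TZVP//B3LYP-D3(BJ)/def2-SVP in the gas phase.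

All of these barriers count from the separated molecules. The complex offers a second starting point, and from it the saddle point stands at a 15.2 kcal/mol barrier in electronic energy above the complex of the two partners at ωB97M-V/def2-TZVP//B3LYP-D3(BJ)/def2-SVP in the gas phase. The same start, with low modes and standard state treated as before, gives an 18.6 kcal/mol barrier in free energy (low modes after Grimme, 1 M) above the complex of the two partners at ωB97M-V/def2-TZVP//B3LYP-D3(BJ)/def2-SVP in the gas phase.

The path ends with a reaction energy of -41.4 kcal/mol in electronic energy between the minima at the two ends of the path at ωB97M-V/def2-TZVP//B3LYP-D3(BJ)/def2-SVP in the gas phase. The same minima have a reaction energy of -37.8 kcal/mol in electronic energy between the minima at the two ends of the path at B3LYP-D3(BJ)/def2-SVP in the gas phase. The relaxed molecules have a reaction energy of -53.9 kcal/mol in electronic energy between the separate, relaxed molecules of the two sides at ωB97M-V/def2-TZVP//B3LYP-D3(BJ)/def2-SVP in the gas phase. The blind forecast of -33.0 kcal/mol for the reaction energy in electronic energy between the separate, relaxed molecules of the two sides at ωB97M-V/def2-TZVP//B3LYP-D3(BJ)/def2-SVP in the gas phase came out 20.9 kcal/mol too high.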